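The bonds to be made and broken can be read from the labelled reaction `F[C:1]1=[CH:6]CCC1.CC(C)[C:2](=[O:7])[O:5][OH:3]>>F[C@@:1]12CCC[C@@H:6]1[O:3]2.CC(C)[C:2]([OH:7])=[O:5]`. Three bonds form: C1-O3 and C6-O3, both to the same oxygen, and H3-O7. Two bonds break: O3-H3 and O3-O5. On the left O3 is bonded to O5 and H3; on the right it is bonded to C1 and C6. The former H3 is bonded to O7 on the right, and O7 is the doubly bonded oxygen of the left side. In the drawing, C1-C6 drops to a single bond, O5-C2 rises to a double bond and C2-O7 drops to a single bond. Fluorine stands on C1 and hydrogen on C6. The product `F[C@@]12CCC[C@@H]1O2` has a three-membered ring of two carbons and one oxygen, and this ring shares a bond with the five-membered carbon ring of `FC1=CCCC1`. The other product is `CC(C)C(=O)O`. The step drawn here, read from left to right, is an epoxidation of an alkene by a peracid (the Prilezhaev reaction).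

The saddle point of this step and the minima on both sides were optimised at B3LYP-D3(BJ)/def2-SVP, and every other level named below is a single point on those geometries. How high does the saddle point lie above the separated molecules? What does each single point give for that barrier, and what for the reaction energy? How far does each barrier stand from the value at the level of the geometries? The level is B3LYP-D3(BJ)/def2-SVP in the gas phase, the energies are given in electronic energy and a barrier is counted from the separated molecules, unless something else is named.

The starting figure is a 9.1 kcal/mol barrier in electronic energy above the separated molecules at B3LYP-D3(BJ)/def2-SVP in the gas phase. The first single point assigns the saddle point a 12.7 kcal/mol barrier in electronic energy above the separated molecules at PBE0-D3(BJ)/def2-SVP//B3LYP-D3(BJ)/def2-SVP in the gas phase. The next one assigns it a 19.5 kcal/mol barrier in electronic energy above the separated molecules at ωB97X-D/def2-SVP//B3LYP-D3(BJ)/def2-SVP in the gas phase. Two levels remain, sharing one functional and differing in basis set. One of them returns a 23.0 kcal/mol barrier in electronic energy above the separated molecules at M06-2X/6-311+G(d,p)//B3LYP-D3(BJ)/def2-SVP in the gas phase. The other returns a 25.3 kcal/mol barrier in electronic energy above the separated molecules at M06-2X/def2-TZVP//B3LYP-D3(BJ)/def2-SVP in the gas phase.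

Now the two sides of the step, taken in the same sequence of levels. The calculation starts from a reaction energy that comes to -54.6 kcal/mol in electronic energy between the separate, relaxed molecules of the two sides at B3LYP-D3(BJ)/def2-SVP in the gas phase. Next stands a reaction energy that comes to -59.9 kcal/mol in electronic energy between the separate, relaxed molecules of the two sides at PBE0-D3(BJ)/def2-SVP//B3LYP-D3(BJ)/def2-SVP in the gas phase. Then comes a reaction energy that comes to -60.3 kcal/mol in electronic energy between the separate, relaxed molecules of the two sides at ωB97X-D/def2-SVP//B3LYP-D3(BJ)/def2-SVP in the gas phase. The pair of levels that differ in basis set gives, for its first member, a reaction energy that comes to -61.0 kcal/mol in electronic energy between the separate, relaxed molecules of the two sides at M06-2X/6-311+G(d,p)//B3LYP-D3(BJ)/def2-SVP in the gas phase. Its second member gives a reaction energy that comes to -59.2 kcal/mol in electronic energy between the separate, relaxed molecules of the two sides at M06-2X/def2-TZVP//B3LYP-D3(BJ)/def2-SVP in the gas phase.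

What remains is the distance of each barrier from the starting figure, in the sequence used so far. For the first single point, in electronic energy in the gas phase, the change from B3LYP-D3(BJ)/def2-SVP to PBE0-D3(BJ)/def2-SVP//B3LYP-D3(BJ)/def2-SVP raises the barrier, counted from the separated molecules, by 3.6 kcal/mol. For the next, in electronic energy in the gas phase, the change from B3LYP-D3(BJ)/def2-SVP to ωB97X-D/def2-SVP//B3LYP-D3(BJ)/def2-SVP raises the barrier, counted from the separated molecules, by 10.4 kcal/mol. Then comes the pair that differ in basis set. For its first member, in electronic energy in the gas phase, the change from B3LYP-D3(BJ)/def2-SVP to M06-2X/6-311+G(d,p)//B3LYP-D3(BJ)/def2-SVP raises the barrier, counted from the separated molecules, by 13.9 kcal/mol. For its second member, in electronic energy in the gas phase, the change from B3LYP-D3(BJ)/def2-SVP to M06-2X/def2-TZVP//B3LYP-D3(BJ)/def2-SVP raises the barrier, counted from the separated molecules, by 16.2 kcal/mol. Outside that comparison, ωB97M-V/def2-TZVP, which benchmarks usually find more accurate, gives this step a barrier of 21.2 kcal/mol on the same geometries. ωB97M-V/def2-TZVP also gives this step a reaction energy of -56.5 kcal/mol, though there it is not clearly the better level.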